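`CC[C:3](=[O:6])/[C:4](c1ccoc1)=[C:7](/C)[O:1][C:5](C)=O>>CC/[C:3]([O:6][C:5](C)=O)=[C:4](\c1ccoc1)[C:7](C)=[O:1]`

`CC[C:3](=[O:6])/[C:4](C(=O)C(F)(F)F)=[C:7](/C)[O:1][C:5](C)=O>>CC/[C:3]([O:6][C:5](C)=O)=[C:4](\C(=O)C(F)(F)F)[C:7](C)=[O:1]`

As drawn, from left to right, either reaction is a 1,5-shift of an acyl group between the two oxygens of an enol ester of a 1,3-dicarbonyl compound.

A single group separates the two structures: C4 carries a 3-furyl ring in the 3-furyl member and a trifluoroacetyl group in the trifluoroacetyl member. The ring is a five-membered furan joined to C4 through a ring carbon; the trifluoroacetyl group is joined through its carbonyl carbon, which also bears a trifluoromethyl group. The rest of the two reactants is the same. Each reactant is an enol ester. C7 carries a methyl group and the oxygen O1 and is double-bonded to C4; O1 is the ester oxygen, bonded to the acetyl carbon C5; C4 is also bonded to C3, the ketone carbon of a propanoyl group, with O6 as its carbonyl oxygen. In both reactions the O6-C5 bond forms and the O1-C5 bond breaks, and the acetyl group passes from O1 to O6. Along the chain between the two oxygens, C3-C4 rises to a double bond, C7-O1 rises to a double bond, O6-C3 drops to a single bond and C4-C7 drops to a single bond. The changed group stands on C4, the middle atom of that chain: no bond to C4 forms or breaks, and its neighbours C3 and C7 are the carbons that carry O6 and O1. Each product is again an enol ester, now through O6 on C3, which carries the ethyl group and is double-bonded to C4, while C7 is the ketone carbon of an acetyl group with O1 as its carbonyl oxygen.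

All barriers here are electronic energies from one level, B3LYP-D3(BJ)/def2-SVP; two barriers that lie 1.0 kcal/mol or less apart count as too close to call; the energies in both media rest on the geometries optimised in the gas phase; either member's barrier starts from the reactant at its lowest located minimum.

In the gas phase one finds a barrier of 12.2 kcal/mol for the 3-furyl member and of 10.6 kcal/mol for the trifluoroacetyl member; between the two lies a gap of 1.6 kcal/mol, the trifluoroacetyl member being the lower.

The 3-furyl member comes to a barrier of 12.3 kcal/mol in a conductor-like polarizable continuum model of acetonitrile, the trifluoroacetyl member to one of 10.5 kcal/mol; the trifluoroacetyl member's is the lower by 1.8 kcal/mol.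

Between the gas phase and the conductor-like model of acetonitrile the two barriers move by +0.1 kcal/mol (the 3-furyl member) and -0.1 kcal/mol (the trifluoroacetyl member); the trifluoroacetyl member's barrier less the 3-furyl member's makes a gap of -1.6 kcal/mol before the change and of -1.8 kcal/mol after, a move of 0.2 kcal/mol.

Over 311 counted pairs, made of 235 reactions of this class, barriers move by 0.5 kcal/mol in the median, gaps by 0.3 kcal/mol, each taken without its sign; in eight of ten pairs the gap moves by 0.8 kcal/mol at most; among the 175 pairs with a called gap in the gas phase the order is the same in the conductor-like model of acetonitrile for 149, the other way round for none and too close to call for 26; this pair is one of those counted.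

With a further pair of the class in view, carry the gap over from the gas phase to the conductor-like model of acetonitrile unchanged and allow 0.8 kcal/mol, which covers eight cases of ten; the barriers themselves move somewhat further: 0.5 kcal/mol in the median against 0.3 kcal/mol, less than twice as far; how true the continuum model is lies outside these numbers.

With 0.2 kcal/mol, the move of this pair's gap lies within the allowance of 0.8 kcal/mol; and the order stands: the lower barrier is the trifluoroacetyl member's in the gas phase and in the conductor-like model of acetonitrile.

How often such an estimate holds was counted on some computed cases of the class; for further cases it may hold less often.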